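The one bond that has to break in `C[C:4]1=[CH:8][C:3](=O)[C@@H:7]1Cc1ccccc1>>C/[C:4]([CH:8]=[C:3]=O)=[CH:7]\Cc1ccccc1` is C3-C7, the ring bond between the carbonyl carbon and the carbon that carries the benzyl group. No new link between atoms is needed. The rest is a shift of double bonds along the same carbons: C3-C8 rises to a double bond, C4-C7 rises to a double bond, and C8-C4 drops to a single bond. C4 keeps its methyl group, C7 keeps its benzyl group, and the oxygen stays on C3. The four-membered ring of the reactant ends up as an open chain.

As drawn, from left to right, this step is an electrocyclic ring opening of a cyclobutenone to a vinylketene.

Before I quote a barrier for this step, I want to see what the choice of level does to it. The saddle point and the minima on both sides were optimised at B3LYP-D3(BJ)/def2-SVP in the gas phase, and each other level here is a single point on those structures. What does each level charge for opening the ring? How far apart do the readings lie? And where does the open chain end up against the ring?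

Read every energy as electronic energy at B3LYP-D3(BJ)/def2-SVP in the gas phase unless the sentence names something else, and every barrier as measured from the reactant at its lowest located minimum. On the level of the optimisation, the ring opening has to pass a barrier above the reactant at its lowest located minimum, in electronic energy at B3LYP-D3(BJ)/def2-SVP in the gas phase that comes to 25.4 kcal/mol. The first single point gives a barrier above the reactant at its lowest located minimum, in electronic energy at B3LYP/def2-SVP//B3LYP-D3(BJ)/def2-SVP in the gas phase that comes to 25.9 kcal/mol. The next one gives a barrier above the reactant at its lowest located minimum, in electronic energy at PBE0-D3(BJ)/def2-SVP//B3LYP-D3(BJ)/def2-SVP in the gas phase that comes to 27.9 kcal/mol. Now one functional in two basis sets. The first basis set brings a barrier above the reactant at its lowest located minimum, in electronic energy at ωB97X-D/def2-SVP//B3LYP-D3(BJ)/def2-SVP in the gas phase that comes to 30.1 kcal/mol. The second brings a barrier above the reactant at its lowest located minimum, in electronic energy at ωB97X-D/def2-TZVP//B3LYP-D3(BJ)/def2-SVP in the gas phase that comes to 28.7 kcal/mol. The last single point, with one further functional, brings a barrier above the reactant at its lowest located minimum, in electronic energy at ωB97M-V/def2-TZVP//B3LYP-D3(BJ)/def2-SVP in the gas phase that comes to 28.3 kcal/mol.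

Now the far end of the path, the open chain set against the ring. The level of the optimisation gives a 0.6 kcal/mol reaction energy between the reactant and the product, each at its lowest located minimum, in electronic energy at B3LYP-D3(BJ)/def2-SVP in the gas phase. The first single point gives a -1.3 kcal/mol reaction energy between the reactant and the product, each at its lowest located minimum, in electronic energy at B3LYP/def2-SVP//B3LYP-D3(BJ)/def2-SVP in the gas phase, and the next gives a 5.1 kcal/mol reaction energy between the reactant and the product, each at its lowest located minimum, in electronic energy at PBE0-D3(BJ)/def2-SVP//B3LYP-D3(BJ)/def2-SVP in the gas phase. The pair of basis sets brings a 5.6 kcal/mol reaction energy between the reactant and the product, each at its lowest located minimum, in electronic energy at ωB97X-D/def2-SVP//B3LYP-D3(BJ)/def2-SVP in the gas phase and a 2.7 kcal/mol reaction energy between the reactant and the product, each at its lowest located minimum, in electronic energy at ωB97X-D/def2-TZVP//B3LYP-D3(BJ)/def2-SVP in the gas phase. The last level brings a 2.4 kcal/mol reaction energy between the reactant and the product, each at its lowest located minimum, in electronic energy at ωB97M-V/def2-TZVP//B3LYP-D3(BJ)/def2-SVP in the gas phase.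

Back to the barrier, with each level set beside the level of the optimisation. Taking them in the same order, from B3LYP-D3(BJ)/def2-SVP to B3LYP/def2-SVP//B3LYP-D3(BJ)/def2-SVP the barrier, counted from the reactant at its lowest located minimum, moves by 0.5 kcal/mol, which counts as about the same; both barriers are in electronic energy in the gas phase. Next in line, from B3LYP-D3(BJ)/def2-SVP to PBE0-D3(BJ)/def2-SVP//B3LYP-D3(BJ)/def2-SVP the barrier, counted from the reactant at its lowest located minimum, rises by 2.5 kcal/mol; both barriers are in electronic energy in the gas phase. For the first of the two basis sets, from B3LYP-D3(BJ)/def2-SVP to ωB97X-D/def2-SVP//B3LYP-D3(BJ)/def2-SVP the barrier, counted from the reactant at its lowest located minimum, rises by 4.7 kcal/mol; both barriers are in electronic energy in the gas phase. For the second, from B3LYP-D3(BJ)/def2-SVP to ωB97X-D/def2-TZVP//B3LYP-D3(BJ)/def2-SVP the barrier, counted from the reactant at its lowest located minimum, rises by 3.3 kcal/mol; both barriers are in electronic energy in the gas phase. And for the last level, from B3LYP-D3(BJ)/def2-SVP to ωB97M-V/def2-TZVP//B3LYP-D3(BJ)/def2-SVP the barrier, counted from the reactant at its lowest located minimum, rises by 2.9 kcal/mol; both barriers are in electronic energy in the gas phase.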